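What has to be made and broken to get from one side to the other of `FC(F)(F)[C:4]([CH:9]=[CH2:7])=[CH2:6].O=[N+]([O-])[CH:3]=[CH2:2]>>O=[N+]([O-])[C@@H:3]1[CH2:7][CH:9]=[C:4](C(F)(F)F)[CH2:6][CH2:2]1`?

As drawn, from left to right, this step is a Diels-Alder reaction.

Two bonds have to be made, C7-C3 and C6-C2. No atom leaves its partner. C7-C9 drops to a single bond, C4-C6 drops to a single bond, C3-C2 drops to a single bond, and C9-C4 rises to a double bond.

Now take the molecules in turn. On the left, `[CH2:7]=[CH:9][C:4](=[CH2:6])C(F)(F)F` is the diene, a chain of four carbons. C6 and C7 are its two methylene ends, C9 carries one hydrogen, and C4 carries the trifluoromethyl group. Its partner `[CH2:2]=[CH:3][N+](=O)[O-]` is nitroethene: C2 is a methylene end, and C3 carries one hydrogen and the nitro group.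

On the right stands a single molecule, `O=[N+]([O-])[C@@H:3]1[CH2:7][CH:9]=[C:4](C(F)(F)F)[CH2:6][CH2:2]1`, a cyclohexene with a six-membered carbon ring. The end next to C9 is the one joined to the nitro-bearing carbon, and the end next to C4 is the one joined to the methylene carbon of nitroethene. C3 and C4 lie across the ring from each other, three bonds apart by either route. C3 is a stereocentre as drawn.

The geometries come from B3LYP-D3(BJ)/def2-SVP and stay the same at both levels; the energies are electronic, in the gas phase; a reaction energy is the difference between the separate, relaxed molecules of the two sides.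

This step's reaction energy is -54.0 kcal/mol at B3LYP-D3(BJ)/def2-SVP and -45.4 kcal/mol at B3LYP-D3(BJ)/def2-TZVP; that is a shift of +8.6 kcal/mol.

For this class (4,069 counted steps), the median shift is +7.6 kcal/mol, with eight of ten between +5.0 kcal/mol and +8.9 kcal/mol; among those counted, this step lies inside that span.

With a further step of this class in hand, the reaction energy at B3LYP-D3(BJ)/def2-TZVP is estimated as the one at B3LYP-D3(BJ)/def2-SVP plus 7.6 kcal/mol, usually to within 2.6 kcal/mol, as far as that span reaches from the median; what the margin covers is the shift's spread among the counted steps, not the error of either level.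

For this step the rule yields -54.0 kcal/mol plus 7.6 kcal/mol, that is -46.4 kcal/mol, against -45.4 kcal/mol at B3LYP-D3(BJ)/def2-TZVP, 1.0 kcal/mol away, inside the margin.

How often such an estimate holds was counted on some computed cases of the class; for further cases it may hold less often.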